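Start with what you can read off the drawing, the groups on and next to the reacting atoms, in this reaction: `O=[N+]([O-])c1ccc([C@@:8]2(C(F)(F)F)[CH2:5][C:7](=O)[O:9]2)cc1>>O=[C:7]=[CH2:5].O=[N+]([O-])c1ccc([C:8](C(F)(F)F)=[O:9])cc1`. As drawn, from left to right, this step is a [2+2] cycloreversion of a beta-lactone to a ketene and a carbonyl compound.

What do you have on the left? You have one molecule built around a four-membered ring of C5, C7, O9 and C8. Look at C8 and you find two substituents outside the ring: a trifluoromethyl group and a benzene ring that carries a nitro group at the position opposite C8. C8 is also bonded to C5 and O9, so it has four different neighbours and is a stereocentre as drawn. What about C5? It is a methylene carbon between C8 and C7, and it bears two hydrogens and no other group. C7 is the carbonyl carbon of the ring ester: it holds a doubly bonded oxygen outside the ring and is singly bonded to C5 and O9. O9 is the ring oxygen, and it carries no substituent.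

Which bonds change? Two bonds break, C5-C8 and O9-C7, and they stand opposite each other in the ring. C5-C7 rises to a double bond, and C8-O9 rises to a double bond. What do you have on the right? There are two molecules. In ketene, C7 bears double bonds to C5 and to its own oxygen. In the ketone, C8 is a carbonyl carbon, doubly bonded to O9, and it is no longer a stereocentre. The nitro group takes no part in any of these bond changes.

The geometries come from B3LYP-D3(BJ)/def2-SVP; the barriers, electronic energies in the gas phase, count from the reactant at its lowest located minimum. This step's barrier reads 57.2 kcal/mol at M06-2X/def2-TZVP and 57.5 kcal/mol at ωB97M-V/def2-TZVP, a move by +0.3 kcal/mol. For that change the class's median is +0.7 kcal/mol over 161 steps computed alike; eight of ten lie between +0.1 kcal/mol and +1.6 kcal/mol; this step lies inside that span. A next step of this class computed alike: its barrier at M06-2X/def2-TZVP plus the class's median, give or take 0.9 kcal/mol, is what to expect at ωB97M-V/def2-TZVP: it held in eight of ten or more of these steps. Held against this step: the sum, 57.9 kcal/mol, lies 0.4 kcal/mol from the barrier at ωB97M-V/def2-TZVP, 57.5 kcal/mol: inside the allowance.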